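What is the barrier of the step `C=[CH:5][CH:1](O)[CH2:9][OH:6]>>O[CH:1]=[CH2:9].C=[CH:5][OH:6]`, and where does it stand among the steps of its class? A carbon-oxygen bond forms, a carbon-carbon bond breaks, a carbon-oxygen bond breaks and a carbon-carbon single bond becomes a double bond: this pattern the step shares with the other members of its class, steps that start from one molecule, all from two public data sets, all recomputed alike. For the class it counts which bonds change and which of them share an atom, nothing else in the molecule; no member has more than 10 non-hydrogen atoms. C5-O6 has to be made, and C1-C5 and C9-O6 have to be broken. The reactant `C=[CH:5][CH:1](O)[CH2:9][OH:6]` is a diol with an unbranched chain of four carbons and a terminal alkene. C1 is the carbon of its secondary alcohol: it bears an unlabelled hydroxyl group, one hydrogen, and single bonds to C5 and C9. C5 is the inner alkene carbon, with one hydrogen and a double bond to an unlabelled methylene end. C9 is a methylene carbon that carries the primary hydroxyl group, and O6 is the oxygen of that group. At the saddle point, C1, C5, O6 and C9 form a ring of four atoms. One molecule gives two, and both are vinyl alcohol. In `O[CH:1]=[CH2:9]`, C1-C9 is the new double bond, with C1 bearing the unlabelled hydroxyl group and C9 now a methylene end. In `C=[CH:5][OH:6]`, the new bond C5-O6 places the hydroxyl group of O6 on the alkene carbon C5. Electronic energies in the gas phase, barriers from the minimum at the reactant end of the path; both levels on geometries from B3LYP-D3(BJ)/def2-SVP. This step's barrier is 87.2 kcal/mol at M06-2X/def2-TZVP and 84.8 kcal/mol at ωB97M-V/def2-TZVP: it moves by -2.4 kcal/mol. Over 343 steps of the class, computed alike, that change has a median of -2.2 kcal/mol; its middle eight tenths run from -3.1 kcal/mol to -0.5 kcal/mol: this step lies inside that span. For a next step computed alike expect the barrier at ωB97M-V/def2-TZVP within 1.7 kcal/mol of its barrier at M06-2X/def2-TZVP plus the class's median: of the steps counted, eight of ten or more bear that out. This step's own barriers, 87.2 kcal/mol at M06-2X/def2-TZVP and 84.8 kcal/mol at ωB97M-V/def2-TZVP, differ by 2.4 kcal/mol; adding the median gives 85.0 kcal/mol and leaves 0.2 kcal/mol: within the allowance. The 343 steps counted include this step.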